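`O=[C:2]1[O:3][CH2:5][CH:4]=[CH:6][C@H:9]1c1ccncc1>>O=[C:2]=[O:3].c1cc(/[CH:9]=[CH:6]\[CH:4]=[CH2:5])ccn1`

`O=[C:2]1[O:3][CH2:5][CH:4]=[CH:6][C@H:9]1C(F)F>>O=[C:2]=[O:3].FC(F)/[CH:9]=[CH:6]\[CH:4]=[CH2:5]`

Read from left to right, both reactions drawn here are of one class: each is a retro-hetero-Diels-Alder loss of carbon dioxide from a 3,6-dihydro-2-pyranone to a diene.

One thing separates the two structures: the group on C9, which in the 4-pyridyl member is a pyridine ring bound through the carbon opposite its nitrogen, and in the difluoromethyl member a carbon bearing two fluorines and a hydrogen. Everything else in the drawings is shared. Each reactant is a six-membered ring that holds an ester group and one carbon-carbon double bond. Going round the ring, the carbonyl carbon C2 is joined to the ring oxygen O3, O3 to the methylene carbon C5, C5 to C4, C4 by the double bond to C6, C6 to C9, and C9 back to C2. In both reactions two ring bonds break, C9-C2 and C5-O3. Among the atoms that stay joined, C9-C6 rises to a double bond, C4-C5 rises to a double bond, C6-C4 drops to a single bond, and O3-C2 rises to a double bond. The changed group sits directly on C9, one end of the bond C9-C2 that breaks. C2 and O3 leave with the carbonyl oxygen as carbon dioxide. The other product is a diene running C9, C6, C4, C5, with a methylene end at C5 and the changed group still on C9.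

A barrier means, for both members, the height above the reactant at its lowest located minimum; the energies at both levels rest on the geometries optimised at B3LYP-D3(BJ)/def2-SVP; the kind of energy and the medium stay the same throughout: electronic energy, in the gas phase; a gap is called only where it is larger than 1.0 kcal/mol.

At B3LYP/def2-SVP the barrier is 42.5 kcal/mol for the 4-pyridyl member and 49.0 kcal/mol for the difluoromethyl member; the gap is 6.5 kcal/mol, and the lower barrier is the 4-pyridyl member's.

At B3LYP-D3(BJ)/def2-SVP, the 4-pyridyl member has a barrier of 41.1 kcal/mol and the difluoromethyl member one of 47.8 kcal/mol, a gap of 6.7 kcal/mol with the 4-pyridyl member as the lower.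

The 4-pyridyl member's barrier moves by -1.4 kcal/mol from B3LYP/def2-SVP to B3LYP-D3(BJ)/def2-SVP, the difluoromethyl member's by -1.2 kcal/mol; the gap between the two, counted as the difluoromethyl member's barrier less the 4-pyridyl member's, changes from +6.5 kcal/mol to +6.7 kcal/mol, by 0.2 kcal/mol.

Taking the counted pairs of the class together, 387 pairs of 306 reactions, a gap moves by 0.4 kcal/mol in the median where a barrier moves by 0.9 kcal/mol (sizes alone), and by 1.0 kcal/mol or less in eight pairs of ten; counted over the 253 pairs whose gap is called at B3LYP/def2-SVP: the same order at B3LYP-D3(BJ)/def2-SVP in 236, the other order in none, too close to call in 17; this pair is among those counted.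

Turning to a further pair of the class, the estimate of the gap at B3LYP-D3(BJ)/def2-SVP is the gap at B3LYP/def2-SVP, to within 1.0 kcal/mol in eight cases of ten; against a gap's 0.4 kcal/mol, a barrier's own median move is 0.9 kcal/mol: twice as much or more; what is counted is what the change of level does to a pair's gap, not the error of either level.

The gap of this pair moves by 0.2 kcal/mol, which lies within the 1.0 kcal/mol that covers eight cases of ten; and the order stands: the lower barrier is the 4-pyridyl member's at B3LYP/def2-SVP and at B3LYP-D3(BJ)/def2-SVP.

How often such an estimate holds was counted on some computed cases of the class; for further cases it may hold less often.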